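On the reactant side of `C/[C:4](C(=[OH+])[CH:6]=[CH2:7])=[CH:9]\Cl>>C[C:4]1=C(O)[CH+:6][CH2:7][C@@H:9]1Cl`, C9 bears a chlorine atom and one hydrogen, C4 bears a methyl group, C6 bears one hydrogen, and C7 is a methylene end. As drawn, from left to right, this step is a Nazarov cyclisation.

Between C4 and C6 stands a central carbon, double-bonded to an oxygen that carries one hydrogen and the formal positive charge. C4 is double-bonded to C9, and C6 is double-bonded to C7, so the reactant holds two carbon-carbon double bonds, one on each side of the central carbon. Read from end to end, the chain runs C7, C6, the central carbon, C4, C9: five carbons in a row, with the methyl group as the one branch. The chlorine atom stands at one end of this chain, on C9, and the methyl group stands on the neighbouring atom, C4. The other end, C7, carries two hydrogens and no other substituent.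

In the step, C7-C9 forms and joins the two ends of the chain. The product, `C[C:4]1=C(O)[CH+:6][CH2:7][C@@H:9]1Cl`, is a five-membered carbocycle. C7-C6 drops to a single bond, and C4-C9 drops to a single bond. No bond marked in the drawings as present in the reactant is lost from the skeleton, and no atom enters or leaves. Around the ring of the product, the atoms run C4, the central carbon, C6, C7, C9, and back to C4.

C7 is now a ring methylene bonded to C6 and C9. C9 still bears its chlorine atom and its hydrogen, is bonded to C4 and C7, and is drawn as a stereocentre of defined configuration. C4 still bears the methyl group and is drawn double-bonded to the central carbon, which now carries a hydroxy group. The formal positive charge is drawn on C6, which bears one hydrogen and stands next to the hydroxy-bearing carbon. Reactant and product have the same atoms and the same overall positive charge.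

Counted from the minimum at the reactant end of the path, the energies are electronic, at B3LYP-D3(BJ)/def2-SVP in the gas phase; how far a bond has come is measured by the share made of its change in Wiberg bond order from end to end of the path. 16.4 kcal/mol is the barrier, -3.2 kcal/mol the reaction energy. At the saddle point C7-C9 measures 2.09 Å (bond order 0.43). The forming bond has come 42% of its way at the saddle point; the 134 steps of its class computed alike show a median of 40%, eight of ten between 33% and 50%: this step lies inside that span. These steps split at their median reaction energy, -5.8 kcal/mol: the half with the lower reaction energies has its saddle points at a median of 36%, the other half at 46%: in this class the bonds have come less far at the saddle points of the steps with the lower reaction energies; this step is of the half with the higher reaction energies. From class to class: of the 154 classes computed alike, the third whose median reaction energies are the most downhill (-108.0 kcal/mol to -35.0 kcal/mol) has its classes' saddle points at a median of 26%, the middle third 39%, the third at the uphill end (-10.0 kcal/mol to +38.3 kcal/mol) 51%; this step's class, at -5.8 kcal/mol, is of the last third; for related steps textbooks know this direction, the more downhill the earlier the saddle point, as the Hammond postulate. On a next step of this step's class allow for 10 points to either side of the class's median: eight of ten or more of its steps lie within that; less far the lower that next step's reaction energy.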